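`Fc1ccccc1[C:8]#[N+:7][O-:9].COC(=O)[C:5]#[C:6]C(F)(F)F`

What has to be made and broken between the labelled atoms C8, N7, O9, C5 and C6 in `Fc1ccccc1[C:8]#[N+:7][O-:9].COC(=O)[C:5]#[C:6]C(F)(F)F>>COC(=O)[c:5]1[o:9][n:7][c:8](-c2ccccc2F)[c:6]1C(F)(F)F`?

As drawn, from left to right, this step is a 1,3-dipolar cycloaddition of a nitrile oxide to an alkyne.

Which bonds are new on the right? Two bonds form: C8-C6 joins the carbon of the nitrile oxide to one alkyne carbon, and O9-C5 joins its oxygen to the other alkyne carbon.

Which bonds are gone? No bond between the labelled atoms breaks as drawn, and no atom leaves its partner.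

What is the first molecule on the left? It is the nitrile oxide `[O-:9][N+:7]#[C:8]c1ccccc1F`, a chain of C8, N7 and O9 with a triple bond C8-N7, a formal plus charge on N7 and a formal minus charge on O9. C8 carries a benzene ring, and that ring bears a fluorine on the carbon next to the point of attachment.

What is the second? It is the alkyne `COC(=O)[C:5]#[C:6]C(F)(F)F`, with a triple bond C5-C6 and no hydrogen on either of these carbons. C5 carries a methyl ester group and C6 a trifluoromethyl group.

What stands on the right? The product `COC(=O)[c:5]1[o:9][n:7][c:8](-c2ccccc2F)[c:6]1C(F)(F)F` is an isoxazole, a ring of five atoms with no formal charge. Its ring runs from O9 to N7, on to C8, C6 and C5, and back to O9. C8-N7 and C6-C5, triple bonds on the left, are ring bonds here. The ester group stands on the ring carbon bonded to oxygen, and the fluorinated benzene ring on the ring carbon bonded to nitrogen.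

The geometries come from B3LYP-D3(BJ)/def2-SVP and stay the same at both levels; the comparison is of electronic energies in the gas phase; each reaction energy is taken between the separate, relaxed molecules of the two sides.

This step's reaction energy reads -75.6 kcal/mol at B3LYP/def2-SVP and -84.1 kcal/mol at B3LYP-D3(BJ)/def2-SVP: a shift of -8.5 kcal/mol.

Over 231 counted steps of this class, shifts run from -8.5 kcal/mol to -5.4 kcal/mol in eight cases of ten, with a median of -7.0 kcal/mol; this step is among those counted and lies at the lower end of that span.

With a further step of this class in hand, the class's rule gives that step's reaction energy at B3LYP-D3(BJ)/def2-SVP as the one at B3LYP/def2-SVP less 7.0 kcal/mol, allowing 1.6 kcal/mol, as far as that span reaches from the median; the margin tells how well the one level can stand in for the other in this class, not how accurate either is.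

This step by the rule: -75.6 kcal/mol less 7.0 kcal/mol comes to -82.6 kcal/mol; the calculation at B3LYP-D3(BJ)/def2-SVP has -84.1 kcal/mol; the two values lie 1.5 kcal/mol apart, inside the margin.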